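How high is the barrier when a ruthenium hydride meets this ketone? Here is the step on the page, with both partners and both outcomes in one line.

`CC(=O)c1ccc(NCC[C:2](c2cccs2)=[O:3])cc1.[RuH2:1]<-1<-2(<-[C-]#[O+])<-[P](C)(CC[NH:5]1CC[P]2(C)C)C>>CC(=O)c1ccc(NCC[C@@H:2](c2cccs2)[O-:3])cc1.[RuH+:1]<-1<-2(<-[NH:5](CC[P]1(C)C)CC[P]2(C)C)<-[C-]#[O+]`

As drawn, the step is a hydride transfer from ruthenium to a carbonyl carbon, which gives an ion pair. Both partners appear in that line, and I will walk through it in order. Both geometries and energies stem from a neural network potential, OrbMol v2.

Begin with what sits on the metal. In the drawing an arrow marks a bond for which the ligand gives both electrons. The ligands of Ru1 at the start include carbon monoxide and an amine pincer with two dimethylphosphino arms. Besides these, Ru1 carries H1 and a second hydride without a label, and N5 carries H5. The partner is a ketone: C2 bears O3, a thiophene ring, and a chain that ends in an amine on an acetylphenyl ring. The acetyl group on that ring keeps its form across the step.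

As drawn, C2-H1 forms, and Ru1-H1 breaks. The atoms to watch are H1, O3 and H5. The drawing leaves several things open. How far has H1 travelled at the transition state? Does O3 reach toward H5 on the way, and does H5 leave N5? Does the metal keep its hold on N5? Does H1 part cleanly from Ru1 at the end? Do the ions drift apart, or stay together?

Take the start first. At the start the two molecules make up a single complex. No bond lengths are given for the start and the end, as too few were checked.

Now the middle of the step. C2-H1 is 1.64 Å at the saddle point, while Ru1-H1 measures 1.75 Å at the transition state. At the saddle point the angle Ru1-H1-C2 comes to 141°. At the saddle point O3-C2 measures 1.25 Å. At the transition state O3···H5 is 1.90 Å, and N5-H5 is 1.03 Å at the transition state. The angle N5-H5-O3 measures 153° at the saddle point. Ru1-N5 is 2.19 Å in the transition state.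

Then the finish. At the end H1 still bridges to Ru1, a contact that is not drawn. At the end H5 is still on N5 and holds O3, and the two ions lie together as a pair.

OrbMol v2 was fitted to ωB97M-V/def2-TZVPD; a small network trained at that level on like steps corrected the electronic energies. Here is the answer to the opening question. Gas-phase electronic energy is meant, measured from the starting minimum. The hydride transfer carries a 5.8 kcal/mol barrier. Just one starting conformer and arrangement of the partners was followed. The end lies 1.5 kcal/mol above the start, and the pair faces a barrier that comes to 4.3 kcal/mol for the way back. Zero-point energy is left out of the electronic energies, while a hydrogen moves in this step. Just this one step of the cycle was computed.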